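Consider `COc1cccc([C:8](=[O:7])[CH:9]=[C:3]=[O:10])c1.C[C:4]#[CH:2]>>COc1cccc(-[c:8]2[o:7][c:4](C)[cH:2][c:3](=[O:10])[cH:9]2)c1`. On the left, C8 is a ketone carbon that bears a phenyl ring, with a methoxy group meta to C8 on that ring, and O7 is its carbonyl oxygen. The other neighbour of C8 is C9, a methine carbon, and C9 is doubly bonded to C3, the central carbon of a ketene whose oxygen is O10. C3 carries nothing beyond C9 and O10. The second reactant is propyne: C4 bears the methyl group, C2 bears the terminal hydrogen, and a triple bond joins them.

Read along the chain, the ketene reactant offers a four-atom stretch, O7, C8, C9 and C3, with the carbonyl oxygen at one end and the ketene carbon at the other. The alkyne offers two atoms. The drawn product joins these ends to the alkyne, so a six-membered ring closes through O7, C8, C9, C3, C2 and C4. The orientation of the alkyne can be read off the same drawing: oxygen O7 is bonded to the methyl-bearing C4, and C3 is bonded to the hydrogen-bearing C2. In the product the methoxyphenyl group on C8 and the methyl group on C4 flank the ring oxygen, while C9 and C2 each carry one hydrogen and flank the ring carbonyl at C3. No atom leaves, and no bond breaks outright. The drawings give the connectivity at the two ends of the step and leave open how the bonds change between them.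

Energies are electronic, at B3LYP-D3(BJ)/def2-SVP; the barrier is counted from the complex of the two partners; each number in a solvent rests on single points at the gas-phase geometries and is set against the gas phase; 0.5 kcal/mol or less counts as about the same. The calculation finds for this step a barrier of 18.1 kcal/mol in the gas phase. The conductor-like model raises the barrier by 0.8 kcal/mol in acetonitrile and raises it by 0.4 kcal/mol in toluene: the second counts as about the same as in the gas phase. SMD raises the barrier by 0.4 kcal/mol in acetonitrile and lowers it by 0.3 kcal/mol in toluene: both count as about the same as in the gas phase. Between the conductor-like model and SMD the barrier differs most for toluene: by 0.7 kcal/mol, SMD's being the lower. Charges are IAO charges. The labelled atoms are O7 and C8 of the ketone, C9, C3 and O10 of the ketene, and C4 and C2 of the alkyne, and at them O7-C4 and C3-C2 form, C8-C9 rises to a double bond, O7-C8 and C9-C3 drop to single bonds, and C4-C2 drops to a double bond. At the transition state the labelled atoms bear about as much charge, signs aside, as at the reactant end of the path. Of every 100 steps computed alike whose labelled atoms bear about as much charge, signs aside, at the transition state, acetonitrile in the conductor-like model lowers the barrier in 46, leaves it about the same in 36 and raises it in 18: this step is one of the 18 with the higher barrier; in SMD acetonitrile leaves this step's barrier about the same.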